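The forecaster thought at once of a ring growing: a three-membered ring would open into a five-membered one. The starting structure is `C=C1[N:7](C)[C:8]1(N)[CH:5]=[C:3]=[O:2]`, and the product is `C=C1[N:7](C)[C:3](=[O:2])[CH:5]=[C:8]1N`. N7 carries a methyl group and sits in the small ring beside C8, which bears the amino group and the side chain through C5 to C3 and O2.

Which bonds must change? N7-C3 forms and N7-C8 breaks, and the reacting atoms N7, C8, C5 and C3 make up a ring of four atoms at the transition state.

How high should the barrier be? The forecaster reasoned that the opening of the small ring and the new amide carbonyl would pull the reaction along. It reasoned that the amino group on C8 would help the old bond to nitrogen to part. Against this, the forecaster argued that the small ring would give N7 a poor line of approach to C3, and that the neighbouring exocyclic methylene group would make the nitrogen a weaker nucleophile. Weighing these, the forecaster expected a barrier of middling height.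

How long should the two bonds be at the saddle point? The forecaster expected a fairly long forming bond, since it thought that such a central carbon would be attacked from a distance. The breaking bond was expected to be stretched clearly beyond its normal value.

Where on the path should the saddle point lie? The forecaster assumed that making and breaking would both be substantially advanced. It thought that the energy released would pull the saddle point only slightly toward the reactant side, so it guessed a central transition state.

What does the geometry of the calculation look like? The small ring starts with N7-C8 measuring 1.52 Å at the reactant end of the path. The saddle point shows lengths of 2.48 Å for N7-C3 and 1.87 Å for N7-C8 at the transition state.

How far have the bonds changed there? A word on definitions comes in here: the bond orders are of Wiberg's kind, in the IAO basis and the charges are IAO charges, at B3LYP-D3(BJ)/def2-SVP. By that count, N7-C8 has made 44% of its change in bond order at the transition state, and N7-C3 has made 9% of its change in bond order. As for the sequence, along the path N7-C3 lags behind N7-C8, and the path runs in one stage.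

What of the energy? For the convention, what follows is electronic energy at ωB97M-V/def2-TZVP on geometries from B3LYP-D3(BJ)/def2-SVP in the gas phase wherever nothing else is named, with each barrier counted from the minimum at the reactant end of the path. The calculation gives a 10.8 kcal/mol barrier in electronic energy above the minimum at the reactant end of the path at ωB97M-V/def2-TZVP//B3LYP-D3(BJ)/def2-SVP in the gas phase. It also gives a reaction energy of -67.9 kcal/mol in electronic energy between the minima at the two ends of the path at ωB97M-V/def2-TZVP//B3LYP-D3(BJ)/def2-SVP in the gas phase.

Now the verdicts, item by item. On the barrier: the blind forecast of 18.0 kcal/mol for the barrier in electronic energy above the minimum at the reactant end of the path at ωB97M-V/def2-TZVP//B3LYP-D3(BJ)/def2-SVP in the gas phase came out 7.2 kcal/mol too high.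

On the forming bond: the blind forecast of 2.02 Å for N7-C3 at the transition state came out 0.46 Å too short.

On the breaking bond: the forecast of 1.90 Å for N7-C8 came out 0.03 Å too long, which counts as a hit.

On the place of the saddle point along the path: the blind forecast that the transition state would be central does not hold: the saddle point is early.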